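The bonds to be made and broken are read from the drawn reaction `C/[CH:6]=[N+:3](/C)[O-:7].CCN(C)[C:8]#[N:1]>>CCN(C)[C:8]1=[N:1][C@@H:6](C)[N:3](C)[O:7]1`. As drawn, from left to right, this step is a 1,3-dipolar cycloaddition of a nitrone to a cyano group. The nitrone is `C/[CH:6]=[N+:3](/C)[O-:7]`: C6 carries a methyl group and a hydrogen and is double-bonded to N3, which carries a second methyl group, a formal positive charge and O7, the oxygen with the formal negative charge. The cyano compound is `CCN(C)[C:8]#[N:1]`: C8 is triple-bonded to N1 and singly bonded to an unlabelled nitrogen bearing an ethyl group and a methyl group. Two bonds form, C6-N1 and O7-C8, and no pair of bonded atoms comes apart. C6-N3 drops to a single bond. N1-C8 is drawn triple in the reactant and double in the product. The product, `CCN(C)[C:8]1=[N:1][C@@H:6](C)[N:3](C)[O:7]1`, contains a ring of five atoms, O7, C8, N1, C6 and N3, with no formal charge on N3 or O7. C6 is there a stereocentre bearing a hydrogen, a methyl group, N1 and N3, with the configuration as drawn. No structure was relaxed in a solvent model: each such model acts on the gas-phase geometries as they are; the zero of every barrier is the separated molecules; barriers are told in electronic energy, at B3LYP-D3(BJ)/def2-SVP. From the gas phase to a conductor-like polarizable continuum model of acetonitrile this step's barrier goes from 6.0 kcal/mol to 12.9 kcal/mol; the shift with the change of medium is +6.9 kcal/mol. With 56 steps of this class counted, the barrier shifts by a median of +4.1 kcal/mol, in eight of ten steps by +1.6 kcal/mol to +6.2 kcal/mol; this step is one of the counted; it lies above that span. When a further step of the class is taken up, add 4.1 kcal/mol to its barrier in the gas phase to estimate the one in the conductor-like model of acetonitrile; the margin that goes with the estimate is 2.5 kcal/mol, the farthest that the span runs from its median; that margin is on the change of medium alone; at 2.5 kcal/mol the margin is over half of the median's 4.1 kcal/mol: the rule says which way the barrier shifts rather than how far. Worked through for this step, 6.0 kcal/mol plus 4.1 kcal/mol equals 10.1 kcal/mol, and the calculation in the conductor-like model of acetonitrile has 12.9 kcal/mol, and that leaves 2.8 kcal/mol, outside the margin; the barrier in the gas phase, left as it is, lies 6.9 kcal/mol from the value computed in the conductor-like model of acetonitrile.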